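The reaction as drawn is `C=C[N:5]=[N+:9]=[N-:4].CS(=O)(=O)/[CH:2]=[CH:7]/C>>C=C[N:5]1[N:9]=[N:4][C@@H:2](S(C)(=O)=O)[C@@H:7]1C`. On the azide, N5 carries the vinyl group, N9 is the middle nitrogen and N4 is the bare end. On the alkene, C2 carries the methylsulfonyl group and its double-bond partner C7 carries a methyl group. The new bonds are N5-C7 and N4-C2. The product drawn has a five-membered ring of three nitrogens and two carbons.

The step drawn here, read from left to right, is a 1,3-dipolar cycloaddition of an azide to an alkene.

From the structures alone, the forecaster reasoned that the sulfonyl group would pull density out of the double bond and make C7 the more electrophilic carbon. The forecaster mistook N4 for the more nucleophilic end of the azide, which is in fact the substituted nitrogen N5, and so it expected N4 to pair best with C7. On that mistaken premise, the pairing as drawn would lack the best match of orbitals and charges. The forecaster thought the vinyl group on N5 would help slightly. It also reasoned that the sulfonyl group should lower the alkene orbitals enough to keep the addition feasible. The barrier should then sit somewhat above that of a plain azide adding to an alkene. For the overall energy, the forecaster argued that two new carbon-nitrogen bonds replacing a carbon-carbon pi bond and a nitrogen-nitrogen pi bond should release a lot of energy. It expected the ring and its substituents to give some of that back. The vinyl group should also give up its conjugation with the azide.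

The setting, unless another is named: electronic energy, ωB97M-V/def2-TZVP//B3LYP-D3(BJ)/def2-SVP, the gas phase, with a barrier measured from the separated molecules.

The calculation finds a barrier that comes to 18.7 kcal/mol in electronic energy above the separated molecules at ωB97M-V/def2-TZVP//B3LYP-D3(BJ)/def2-SVP in the gas phase. On the height of that saddle point, the blind forecast of 23.0 kcal/mol for the barrier in electronic energy above the separated molecules at ωB97M-V/def2-TZVP//B3LYP-D3(BJ)/def2-SVP in the gas phase came out 4.3 kcal/mol too high.

With zero-point energy the step shows a barrier that comes to 19.7 kcal/mol in electronic energy with zero-point energy above the separated molecules at ωB97M-V/def2-TZVP//B3LYP-D3(BJ)/def2-SVP in the gas phase. Enthalpy gives a barrier that comes to 19.2 kcal/mol in enthalpy above the separated molecules at ωB97M-V/def2-TZVP//B3LYP-D3(BJ)/def2-SVP in the gas phase. Free energy brings a barrier that comes to 31.8 kcal/mol in free energy (harmonic, 1 atm) above the separated molecules at ωB97M-V/def2-TZVP//B3LYP-D3(BJ)/def2-SVP in the gas phase. Grimme's treatment of the low modes gives a barrier that comes to 33.0 kcal/mol in free energy (low modes after Grimme, 1 atm) above the separated molecules at ωB97M-V/def2-TZVP//B3LYP-D3(BJ)/def2-SVP in the gas phase.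

The standard state is the fixed concentration at which each dissolved species is counted, and it replaces the fixed pressure used for a gas. On that footing the harmonic treatment gives a barrier that comes to 29.9 kcal/mol in free energy (harmonic, 1 M) above the separated molecules at ωB97M-V/def2-TZVP//B3LYP-D3(BJ)/def2-SVP in the gas phase. Grimme's low modes give a barrier that comes to 31.1 kcal/mol in free energy (low modes after Grimme, 1 M) above the separated molecules at ωB97M-V/def2-TZVP//B3LYP-D3(BJ)/def2-SVP in the gas phase.

So far every count has started from the separated molecules. The path itself starts at the complex, and from there the step has a barrier that comes to 24.0 kcal/mol in electronic energy above the complex of the two partners at ωB97M-V/def2-TZVP//B3LYP-D3(BJ)/def2-SVP in the gas phase. The same start yields a barrier that comes to 25.1 kcal/mol in free energy (low modes after Grimme, 1 M) above the complex of the two partners at ωB97M-V/def2-TZVP//B3LYP-D3(BJ)/def2-SVP in the gas phase.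

How far apart do the two zeros lie? Counted from the complex of the two partners the barrier in electronic energy at B3LYP-D3(BJ)/def2-SVP in the gas phase is 8.7 kcal/mol higher than counted from the separated molecules. One caution: in a basis of this size each partner borrows the other's basis functions once the two are close, which lowers the complex and the transition state by a few kcal/mol against the separated molecules (basis-set superposition).

Now for where the step leads. The path ends with a reaction energy that comes to -25.4 kcal/mol in electronic energy between the minima at the two ends of the path at ωB97M-V/def2-TZVP//B3LYP-D3(BJ)/def2-SVP in the gas phase. The same two ends show a reaction energy that comes to -22.0 kcal/mol in electronic energy between the minima at the two ends of the path at B3LYP-D3(BJ)/def2-SVP in the gas phase. The overall step carries a reaction energy that comes to -33.2 kcal/mol in electronic energy between the separate, relaxed molecules of the two sides at ωB97M-V/def2-TZVP//B3LYP-D3(BJ)/def2-SVP in the gas phase. The blind forecast of -30.0 kcal/mol for the reaction energy in electronic energy between the separate, relaxed molecules of the two sides at ωB97M-V/def2-TZVP//B3LYP-D3(BJ)/def2-SVP in the gas phase came out 3.2 kcal/mol too high.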